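The reactant `O=[c:8]1[o:5][c:3](-c2ccc(Cl)cc2)[n:7][s:1]1` is a five-membered ring. In it, C3 carries a phenyl ring with a chlorine para to the point of attachment, and C8 carries an exocyclic oxygen. O5 and S1 flank C8, while O5 and N7 flank C3. The reaction as drawn is `O=[c:8]1[o:5][c:3](-c2ccc(Cl)cc2)[n:7][s:1]1>>O=[C:8]=[O:5].Clc1ccc([C:3]#[N+:7][S-:1])cc1`. As drawn, from left to right, this step is a loss of carbon dioxide from a 1,3,4-oxathiazol-2-one to a nitrile sulfide.

What stands on the product side? There are two separate molecules. One is carbon dioxide, `O=[C:8]=[O:5]`, made up of C8, O5 and the exocyclic oxygen. The other is the nitrile sulfide `[S-:1][N+:7]#[C:3]c1ccc(Cl)cc1`, an open chain of C3, N7 and S1 on the para-chlorophenyl group.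

Which bonds are gone? C3-O5 breaks and S1-C8 breaks, so the ring opens at two places, and the unit of C8 and O5 is cut from the unit of C3, N7 and S1.

Which bonds are new? The drawing joins no atoms that were apart. C8-O5 rises to a double bond, and C3-N7 is drawn as a triple bond in the chain.

What do the reacting atoms carry on the product side? C8 has two oxygens as its partners, and C3 has N7 and the aryl carbon. N7 bears a formal positive charge, and S1, at the end of the chain, a formal negative charge.

Each reaction energy is taken between the separate, relaxed molecules of the two sides; the energies are electronic, in the gas phase; both levels are run on one set of geometries, from B3LYP-D3(BJ)/def2-SVP.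

For this step the calculation gives a reaction energy of 14.8 kcal/mol at B3LYP-D3(BJ)/def2-SVP and of 11.9 kcal/mol at B3LYP-D3(BJ)/def2-TZVP, a shift of -2.9 kcal/mol.

For this class (261 counted steps), the shift has its median at -2.9 kcal/mol; -3.2 kcal/mol to -2.2 kcal/mol holds eight of ten; this step, one of those counted, lies inside that span.

As to a further step of the class, take 2.9 kcal/mol off the value at B3LYP-D3(BJ)/def2-SVP, and the result estimates its reaction energy at B3LYP-D3(BJ)/def2-TZVP; the margin is 0.7 kcal/mol (how far the span above reaches from its median); the margin is on the shift between the two levels alone, not on how accurate either level is.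

On this step 14.8 kcal/mol less 2.9 kcal/mol gives 11.9 kcal/mol, which is the value computed at B3LYP-D3(BJ)/def2-TZVP to the tenth. On the same geometries the more reliable ωB97M-V/def2-TZVP gives this step a reaction energy of +22.3 kcal/mol.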